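The bonds to be made and broken can be read off `C[S@@:9](=[O:7])[C:3](C)(C(C#N)C#N)[CH3:5]>>C[S:9][OH:7].C[C:3](C(C#N)C#N)=[CH2:5]`: H5-O7 forms, H5-C5 breaks and C3-S9 breaks. S9 carries a methyl group and O7, and it is bonded to C3. C3 bears a methyl group, a carbon with two cyano groups, and C5, which holds H5. H5 passes from C5 to O7, C5-C3 rises to a double bond, and S9-O7 drops to a single bond. On the right stand `CSO` and the alkene `C=C(C)C(C#N)C#N`.

The step drawn here, read from left to right, is a sulfoxide syn elimination.

The saddle point of this step and the minima on both sides were optimised at B3LYP-D3(BJ)/def2-SVP, and each other level named below is a single point on those geometries. How high is the barrier, and how far does that number differ from level to level? For the energies that come next, the level is B3LYP-D3(BJ)/def2-SVP in the gas phase, the energies are given in electronic energy and a barrier is counted from the reactant at its lowest located minimum, unless something else is named. The optimised saddle point of `C[S@@](=O)C(C)(C)C(C#N)C#N` stands at a barrier of 23.9 kcal/mol above the reactant at its lowest located minimum, in electronic energy at B3LYP-D3(BJ)/def2-SVP in the gas phase.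

What do the single points give for the same saddle point? The first of them returns a barrier of 31.2 kcal/mol above the reactant at its lowest located minimum, in electronic energy at M06-2X/6-31G(d)//B3LYP-D3(BJ)/def2-SVP in the gas phase. The second one brings a barrier of 35.2 kcal/mol above the reactant at its lowest located minimum, in electronic energy at ωB97M-V/def2-TZVP//B3LYP-D3(BJ)/def2-SVP in the gas phase.

What separates the two sides of the step? The optimised minima give a reaction energy of 14.9 kcal/mol between the separate, relaxed molecules of the two sides, in electronic energy at B3LYP-D3(BJ)/def2-SVP in the gas phase. The first single point returns a reaction energy of 16.1 kcal/mol between the separate, relaxed molecules of the two sides, in electronic energy at M06-2X/6-31G(d)//B3LYP-D3(BJ)/def2-SVP in the gas phase. The second one brings a reaction energy of 19.1 kcal/mol between the separate, relaxed molecules of the two sides, in electronic energy at ωB97M-V/def2-TZVP//B3LYP-D3(BJ)/def2-SVP in the gas phase.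

How large is the shift in the barrier for each single point, set against the level of the geometry? For the first of them, in electronic energy in the gas phase, the change from B3LYP-D3(BJ)/def2-SVP to M06-2X/6-31G(d)//B3LYP-D3(BJ)/def2-SVP raises the barrier, counted from the reactant at its lowest located minimum, by 7.3 kcal/mol. For the second, in electronic energy in the gas phase, the change from B3LYP-D3(BJ)/def2-SVP to ωB97M-V/def2-TZVP//B3LYP-D3(BJ)/def2-SVP raises the barrier, counted from the reactant at its lowest located minimum, by 11.3 kcal/mol.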